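Bonds to make in `CC(=O)[N-:3]/[N+:4](C)=[N:1]/C(F)(F)F.C[C:9]#[CH:2]>>CC(=O)[N:3]1[N:4](C)[N:1](C(F)(F)F)[CH:2]=[C:9]1C`: N1-C2 and N3-C9. No bond breaks as drawn. N1-N4 drops to a single bond, and C2-C9 is triple in the alkyne and double in the ring.

As drawn, from left to right, this step is a 1,3-dipolar cycloaddition of an azimine to an alkyne.

Reading the structures: the chain of the azimine runs N3, N4, N1. N3 carries the acetyl group and the formal negative charge, N4 carries the methyl group and the formal positive charge, and N1 carries the trifluoromethyl group. In the alkyne, C2 is the terminal carbon with its hydrogen and C9 carries the methyl group. The two ends of the chain get joined to the two alkyne carbons, so the product has a ring of five atoms: N3, N4, N1, C2, C9.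

The saddle point and the minima on both sides were optimised at B3LYP-D3(BJ)/def2-SVP. Every other level here is a single point on those geometries. How high is the barrier at the geometry's own level? What does each of the other levels give? And how far is each from the first number?

Unless something else is named, an energy here is an electronic energy at B3LYP-D3(BJ)/def2-SVP in the gas phase, and a barrier is counted from the separated molecules. The calculation gives the step a barrier of 7.3 kcal/mol in electronic energy above the separated molecules at B3LYP-D3(BJ)/def2-SVP in the gas phase.

I take the other levels by name, one functional with its basis sets and then the next. The first single point gives a barrier of 6.4 kcal/mol in electronic energy above the separated molecules at PBE0-D3(BJ)/def2-SVP//B3LYP-D3(BJ)/def2-SVP in the gas phase. For the second, my notes have a barrier of 11.1 kcal/mol in electronic energy above the separated molecules at PBE0-D3(BJ)/def2-TZVP//B3LYP-D3(BJ)/def2-SVP in the gas phase. The third single point comes to a barrier of 13.9 kcal/mol in electronic energy above the separated molecules at ωB97M-V/def2-TZVP//B3LYP-D3(BJ)/def2-SVP in the gas phase. The fourth stands at a barrier of 14.3 kcal/mol in electronic energy above the separated molecules at ωB97X-D/6-311+G(d,p)//B3LYP-D3(BJ)/def2-SVP in the gas phase.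

Now the reaction energies, in the same order of levels. The reference value for the product against the reactants is a reaction energy of -67.6 kcal/mol in electronic energy between the separate, relaxed molecules of the two sides at B3LYP-D3(BJ)/def2-SVP in the gas phase. The first single point has a reaction energy of -76.6 kcal/mol in electronic energy between the separate, relaxed molecules of the two sides at PBE0-D3(BJ)/def2-SVP//B3LYP-D3(BJ)/def2-SVP in the gas phase. The second has a reaction energy of -67.9 kcal/mol in electronic energy between the separate, relaxed molecules of the two sides at PBE0-D3(BJ)/def2-TZVP//B3LYP-D3(BJ)/def2-SVP in the gas phase. The third gives a reaction energy of -66.3 kcal/mol in electronic energy between the separate, relaxed molecules of the two sides at ωB97M-V/def2-TZVP//B3LYP-D3(BJ)/def2-SVP in the gas phase. The fourth gives a reaction energy of -66.6 kcal/mol in electronic energy between the separate, relaxed molecules of the two sides at ωB97X-D/6-311+G(d,p)//B3LYP-D3(BJ)/def2-SVP in the gas phase.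

Back to the barrier, for the shifts against the geometry's own level, in the same order. For the first single point, in electronic energy in the gas phase, the change from B3LYP-D3(BJ)/def2-SVP to PBE0-D3(BJ)/def2-SVP//B3LYP-D3(BJ)/def2-SVP moves the barrier, counted from the separated molecules, by 0.8 kcal/mol, which counts as about the same. For the second, in electronic energy in the gas phase, the change from B3LYP-D3(BJ)/def2-SVP to PBE0-D3(BJ)/def2-TZVP//B3LYP-D3(BJ)/def2-SVP raises the barrier, counted from the separated molecules, by 3.9 kcal/mol. For the third, in electronic energy in the gas phase, the change from B3LYP-D3(BJ)/def2-SVP to ωB97M-V/def2-TZVP//B3LYP-D3(BJ)/def2-SVP raises the barrier, counted from the separated molecules, by 6.6 kcal/mol. And for the fourth, in electronic energy in the gas phase, the change from B3LYP-D3(BJ)/def2-SVP to ωB97X-D/6-311+G(d,p)//B3LYP-D3(BJ)/def2-SVP raises the barrier, counted from the separated molecules, by 7.0 kcal/mol.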